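`COC(=O)C[N:2]=[N+:3]=[N-:4].CC(=O)O[CH:9]=[CH2:5]`

The ring of atoms in which the bonds change consists of N2, N3, N4, C5 and C9, labelled in `COC(=O)C[N:2]=[N+:3]=[N-:4].CC(=O)O[CH:9]=[CH2:5]>>COC(=O)C[N:2]1[N:3]=[N:4][CH2:5][C@@H:9]1OC(C)=O`. As drawn, from left to right, this step is a 1,3-dipolar cycloaddition of an azide to an alkene.

On the left stands methyl azidoacetate, `COC(=O)C[N:2]=[N+:3]=[N-:4]`, a methyl ester whose methylene carbon carries the azide through N2. The azide is the chain N2, N3, N4, with N4 as its terminal atom, drawn with a formal positive charge on N3 and a formal negative charge on N4. Its partner is vinyl acetate, `[CH2:5]=[CH:9]OC(C)=O`, an alkene with two different ends: C9 carries the acetate oxygen and one hydrogen, and C5 is a methylene end. On the right stands one molecule, `COC(=O)C[N:2]1[N:3]=[N:4][CH2:5][C@@H:9]1OC(C)=O`, a triazoline: a five-membered ring of three nitrogens and two carbons. Two bonds form. N2-C9 joins the substituted nitrogen of the azide to the alkene carbon that carries the acetate oxygen, and N4-C5 joins the terminal nitrogen to the methylene end. C9-C5 drops to a single bond, and N2-N3 drops to a single bond. The product is drawn with no formal charge on any atom. C9 is a stereocentre on the product side, drawn in a single configuration.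

In this class two molecules become one; energies, geometries and harmonic frequencies alike come from B3LYP-D3(BJ)/def2-SVP, gas phase; both reaction energies are differences between the separate, relaxed molecules of the two sides, product side less reactant side. For this step the calculation gives a reaction energy of -35.6 kcal/mol in electronic energy and of -31.3 kcal/mol with zero-point energy: its correction is +4.3 kcal/mol. Every vibration keeps some energy even at absolute zero, its zero-point energy; one molecule made from two has more vibrations than the two had together. Leaving the class aside and counting all 22,029 computed steps in which two molecules become one, none larger than 28 non-hydrogen atoms, around a median of +4.5 kcal/mol, four in five of the corrections lie from +3.4 kcal/mol to +5.6 kcal/mol; a step of an unknown class can go by this: add 4.5 kcal/mol to its electronic reaction energy, give or take 1.1 kcal/mol. That margin comes from the classes counted, most of them cycloadditions, and holds less often outside them. +4.0 kcal/mol is the median correction of 636 counted steps of this one class; four in five of them lie from +3.6 kcal/mol to +4.5 kcal/mol; this step lies inside that range. For a further step of the class: add 4.0 kcal/mol to its electronic reaction energy to obtain the one with zero-point energy; margin 0.5 kcal/mol, that range's farthest reach from its median; the margins told here describe the correction's spread, not the reaction energy's accuracy. The coarser rule, worked on this step, gives -31.1 kcal/mol where the calculation has -31.3 kcal/mol: 0.2 kcal/mol apart, inside the coarser rule's margin of 1.1 kcal/mol. By the class's rule the estimate is -35.6 kcal/mol plus 4.0 kcal/mol, or -31.6 kcal/mol: a gap of 0.3 kcal/mol to the computed -31.3 kcal/mol, inside that rule's margin of 0.5 kcal/mol; on this step the rule by the count of molecules is the closer of the two.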